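Let us put the reactant `C=[C:7]1N[CH:3]1[CH:5]=[C:9]=[NH:1]` on the board and read it as drawn. There is a three-membered ring made of C7, the ring nitrogen and C3. C7 carries an exocyclic methylene group. C3 carries one hydrogen and a side chain: C5, then C9, then N1, with cumulated double bonds from C5 to N1. The product `[H]/[N:1]=[C:9]1\[CH:5]=[CH:3]N[C:7]1=C` is one molecule with a five-membered ring holding C7, C9, C5, C3 and the nitrogen; the methylene group still sits on C7, and N1 now hangs outside the ring on C9.

Which bonds must change between the two drawings? C7-C9 forms. C7-C3 breaks. C3-C5 rises to a double bond, and C9-C5 drops to a single bond. The reacting atoms C7, C3, C5 and C9 make a ring of four at the saddle point.

What would one expect from the structures alone? The forecaster reasoned that loosening the small ring should be cheap, and that the lone pair on the ring nitrogen would help as the ring bond stretches. It reasoned that C7 would become nucleophilic, and that the middle carbon of the cumulated chain would be a good acceptor for it. The forecaster concluded that the breaking bond should be well stretched at the saddle point while the forming bond would remain long, and that the breaking bond should be the further advanced in bond order. For the height, the forecaster argued that a carbon shift of this kind would need a partly open, charge-separated structure, and that the opening of the small ring and the help from the nitrogen would keep the cost from being prohibitive.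

Now the picture at the saddle point. For the two bonds the calculation gives this comparison: C7-C9 at the transition state, 2.08 Å, is longer than C7-C3, 1.75 Å. On the forming bond, the blind forecast of 2.40 Å for C7-C9 at the transition state came out 0.32 Å too long. On the breaking bond, the forecast of 2.20 Å for C7-C3 came out 0.45 Å too long.

How far has each bond come? A word on what we count with: the charges are IAO charges and the bond orders are of Wiberg's kind, in the IAO basis, at B3LYP-D3(BJ)/def2-SVP on the data set's geometries. The calculation gives a bond order of 0.36 for C7-C9 at the transition state and a bond order of 0.57 for C7-C3. As shares of the whole change, C7-C9 stands at 36% of its change in bond order, and C7-C3 stands at 41% of its change in bond order. The blind forecast that C7-C3 would be further along than C7-C9 at the transition state stays open: the calculation does not settle it. The chain between them shows a bond order of 1.24 for C3-C5 at the transition state and a bond order of 1.50 for C9-C5. Was the structure charge-separated? The calculation puts C7 with a charge of 0.05 e and C9 with a charge of 0.22 e. As to where the saddle point stands between the two sides, the saddle point is early.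

Only now do we ask how high it lies. Our convention: barriers are counted from the reactant as the data set optimised it on its own; unless something else is named they are given in electronic energy, in the gas phase, at B3LYP-D3/TZVP. The energies are the RGD1 data set's own, at B3LYP-D3/TZVP; the set assigned the saddle point to this reaction with a trained classifier and reports no path followed from it at a DFT level; bond orders and charges are ours, at B3LYP-D3(BJ)/def2-SVP on the data set's geometries. The calculation gives a 50.3 kcal/mol barrier in electronic energy at B3LYP-D3/TZVP in the gas phase (above the reactant as the data set optimised it on its own). Held against that number, the blind forecast of 30.0 kcal/mol for the barrier in electronic energy at B3LYP-D3/TZVP in the gas phase (above the reactant as the data set optimised it on its own) came out 20.3 kcal/mol too low. How do the two sides compare? The calculation gives a reaction energy of -50.8 kcal/mol in electronic energy at B3LYP-D3/TZVP in the gas phase (between the molecules of the two sides, each as the data set optimised it on its own). For the way back it gives a reverse barrier of 101.1 kcal/mol in electronic energy at B3LYP-D3/TZVP in the gas phase (above the product as the data set optimised it on its own).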